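Notes to self on this step. What the forecaster could see: the structures, the bonds that change, the level, the medium and the question being asked. What it could not see: any number from the calculation, so no energy, no distance, no bond order and no charge.

The reaction as drawn: `C[C:5](=O)[O:1]/[CH:9]=[N:4]/c1ccccc1Cl>>C[C:5](=O)[N:4](c1ccccc1Cl)[CH:9]=[O:1]`

The step drawn here, read from left to right, is a Mumm rearrangement.

Reading the left side from one end to the other: an acetyl group sits on O1, O1 is joined to C9, C9 carries one hydrogen and a double bond to N4, and N4 carries the chlorophenyl ring with its chlorine in the ortho position. On the right side, N4 carries three groups: the acetyl group, the same ring and a formyl group built from C9 and O1. The two sides are isomers, and the acetyl group has moved from O1 to N4. So N4-C5 forms and O1-C5 breaks. C9-O1 rises to a double bond, and C9-N4 drops to a single bond. The acetyl carbonyl stays drawn as it was, and the ring stays untouched.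

Now the forecast. The forecaster pictured the lone pair on N4 attacking the carbonyl carbon C5, with O1-C5 lengthening during that attack. It reasoned that the chlorinated aryl ring would make N4 a weaker nucleophile and raise the barrier. The forecaster mistakenly thought that delocalization of the nitrogen lone pair into the imidate would weaken it further, though that lone pair in fact lies in the plane of the imidate, outside its π system. It argued that a stable product, with a stronger nitrogen-acyl bond and better conjugation, would pull the other way and lower the barrier. The forecaster judged an uncatalysed shift of this kind to be intrinsically costly. Both partial bonds to C5 should be long at the transition state. The forecaster expected them to be of similar length, with N4-C5 slightly the longer of the two. The forecaster concluded that the simultaneous bond changes would keep the transition state central.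

On to the computed structure, starting at the saddle point of the path. It has a single imaginary frequency of 348i cm-1. Along that mode, N4-C5 makes up 37% of the stretching of the two forming and breaking bonds in the imaginary mode, and O1-C5 makes up 63% of the stretching of the two forming and breaking bonds in the imaginary mode.

How long are the two bonds at C5? For the breaking bond the calculation has an O1-C5 distance of 1.40 Å at the reactant end of the path and an O1-C5 distance of 1.83 Å at the transition state. The forecast of 1.80 Å for O1-C5 is 0.03 Å shorter than the calculated value and counts as a hit. For the forming bond the path holds an N4-C5 distance of 1.43 Å at the product end of the path and an N4-C5 distance of 1.94 Å at the transition state. The forecast of 1.85 Å for N4-C5 is 0.09 Å shorter than the calculated value and counts as a hit.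

Next, the electronic side of the same structure. For reference, the charges are IAO charges and the bond orders are of Wiberg's kind, in the IAO basis, at B3LYP-D3(BJ)/def2-SVP. The bonds to C5 stand at an N4-C5 bond order of 0.38 at the transition state and an O1-C5 bond order of 0.42. The bonds to C9 stand at a C9-O1 bond order of 1.39 and a C9-N4 bond order of 1.50. The atom leaving C5 has a charge of -0.31 e on O1 at the reactant end of the path and a charge of -0.42 e on O1 at the transition state. The acetyl carbon itself has a charge of 0.53 e on C5 at the reactant end of the path and a charge of 0.50 e on C5 at the transition state.

How far along the path does the saddle point lie? N4-C5 has covered 36% of the way to its product bond order, and O1-C5 has covered 56% of the way to its product bond order. The two forming and breaking bonds have made 46% of their change in bond order on average. The blind forecast that the transition state would be central holds: the saddle point is central.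

Last come the energies. Keep in mind that unless something else is named, an energy here is an electronic energy at M06-2X/def2-TZVP on geometries from B3LYP-D3(BJ)/def2-SVP in the gas phase, and a barrier is counted from the reactant at its lowest located minimum. Between the two ends of the step, the calculation places a reaction energy of -15.6 kcal/mol in electronic energy between the separate, relaxed molecules of the two sides at M06-2X/def2-TZVP//B3LYP-D3(BJ)/def2-SVP in the gas phase. The climb itself comes out as a 22.9 kcal/mol barrier in electronic energy above the reactant at its lowest located minimum at M06-2X/def2-TZVP//B3LYP-D3(BJ)/def2-SVP in the gas phase. The blind forecast of 33.0 kcal/mol for the barrier in electronic energy above the reactant at its lowest located minimum at M06-2X/def2-TZVP//B3LYP-D3(BJ)/def2-SVP in the gas phase lies 10.1 kcal/mol over the calculated value.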